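Groups at the reacting atoms come straight from the drawing: `COC[NH2+:5][BH3-:8].CC/[CH:3]=[N:9]/C>>COC[NH:5][BH2:8].CC[CH2:3][NH:9]C`. On the left, N5 carries a methoxymethyl group, the boron B8 and two hydrogens, one of them H5, and it has a positive formal charge. B8 carries three hydrogens, one of them H8, and it has a negative formal charge. In the imine, C3 carries an ethyl group and one hydrogen, N9 carries a methyl group, and a double bond joins C3 and N9.

The step drawn here, read from left to right, is a transfer of two hydrogens from an amine borane to an imine.

H5 goes from N5 to N9: H5-N5 breaks and H5-N9 forms. H8 goes from B8 to C3: B8-H8 breaks and H8-C3 forms. C3-N9 drops to a single bond. In the products, C3 bears two hydrogens and N9 bears the former H5 beside its methyl group. N5 now has one hydrogen, B8 has two, and neither atom has a formal charge.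

Gas phase, electronic energies, barriers from the separated molecules; the geometries come from B3LYP-D3(BJ)/def2-SVP. From B3LYP/def2-SVP to B3LYP-D3(BJ)/def2-SVP this step's barrier goes from 15.2 kcal/mol to 6.3 kcal/mol: by -8.9 kcal/mol. Among the 122 steps of its class computed alike the median move is -7.3 kcal/mol; between -8.3 kcal/mol and -5.9 kcal/mol lie eight of ten: this step lies under the lower end of that span. Take the barrier at B3LYP/def2-SVP of a next step computed alike and add the median of its class; the barrier at B3LYP-D3(BJ)/def2-SVP should lie within 1.4 kcal/mol of that: of the steps counted, eight of ten or more bear that out. This step's own barriers, 15.2 kcal/mol at B3LYP/def2-SVP and 6.3 kcal/mol at B3LYP-D3(BJ)/def2-SVP, differ by 8.9 kcal/mol; the median puts the sum at 7.9 kcal/mol, a distance of 1.6 kcal/mol: outside the allowance. The 122 steps counted include this step. With the geometries unchanged, a better level, ωB97M-V/def2-TZVP, gives this step a barrier of 13.8 kcal/mol.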